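`C[B:3](C)[O:6][C:7](c1ccc(Br)cc1)=[CH2:2].[CH2:9]=[O:8]>>C[B:3](C)[O:8][CH2:9][CH2:2][C:7](c1ccc(Br)cc1)=[O:6]`

`C[B:3](C)[O:6][C:7](C#N)=[CH2:2].[CH2:9]=[O:8]>>C[B:3](C)[O:8][CH2:9][CH2:2][C:7](C#N)=[O:6]`

The pair shown is made of two reactions of a single class: each time, from left to right as drawn, an aldol addition of a boron enolate to an aldehyde over a ring of six in which boron passes from the enolate's oxygen to the aldehyde's.

In the 4-bromophenyl member and the cyano member alike, the aldehyde on the left-hand side is one and the same molecule, with C9 doubly bonded to O8. Its partner on that side has, in both members, B3 with two methyl groups bonded to O6, O6 bonded to C7, and C7 doubly bonded to the methylene carbon C2. Each right-hand side is a single molecule, in which B3 with its two methyl groups is bonded to O8, O8 to C9, C9 to C2, C2 to C7, and C7 to O6 by a double bond. Between the two sides, C2-C9 is a new bond, B3-O8 is a new bond, and O6-B3 is lost. C7-O6 rises to a double bond, C2-C7 drops to a single bond, and O8-C9 drops to a single bond. The one group changed is the substituent on C7: a 4-bromophenyl group in the 4-bromophenyl member, a cyano group in the cyano member. On each side of each reaction it sits on C7, an atom whose bonds change, and next to C2 and O6. In the 4-bromophenyl member a ring carbon is bonded to C7, and the bromine stands further off, on the ring position opposite that carbon. In the cyano member the group's carbon is bonded to C7, and its nitrogen stands further off.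

Reaction energies are ranked with their signs, the more negative being the lower, and not ranked at 1.0 kcal/mol or less apart; structures are not part of the comparison: reactants and products are the gas-phase ones in both media; one definition serves both members: right-hand side less left-hand side, taken between the separate, relaxed molecules of the two sides; the four reaction energies are electronic energies, computed at B3LYP-D3(BJ)/def2-SVP. In the gas phase, -37.0 kcal/mol is computed as the reaction energy of the 4-bromophenyl member, -31.4 kcal/mol as that of the cyano member; the difference comes to 5.6 kcal/mol, and the lower value belongs to the 4-bromophenyl member. The 4-bromophenyl member has a reaction energy of -36.2 kcal/mol in a conductor-like polarizable continuum model of acetonitrile, the cyano member one of -30.2 kcal/mol: a difference of 6.0 kcal/mol, and the 4-bromophenyl member lies lower. Run the cyano member's reaction forwards and the 4-bromophenyl member's backwards, on paper: the energy of that exchange is the cyano member's reaction energy less the 4-bromophenyl member's. On going from the gas phase to the conductor-like model of acetonitrile the reaction energy of the 4-bromophenyl member shifts by +0.8 kcal/mol, the one of the cyano member by +1.2 kcal/mol; with its sign, the difference is +5.6 kcal/mol before and +6.0 kcal/mol after the change, 0.4 kcal/mol apart. Within the class (43 counted pairs from 38 reactions), this change of medium shifts a reaction energy by 0.8 kcal/mol and the difference within a pair by 0.5 kcal/mol, median sizes; in eight pairs out of ten the difference changes by at most 1.0 kcal/mol; of 29 pairs with a lower member in the gas phase, that member is still the lower in the conductor-like model of acetonitrile in 27, the other one in none, and the call is too close in 2; this pair was itself counted for the class. Looking ahead to the next pair of this class, estimate the difference in the conductor-like model of acetonitrile by the one in the gas phase; eight times out of ten the two lie within 1.0 kcal/mol; of the 29 ranked pairs the ranking survives in 27; one reaction energy alone shifts by 0.8 kcal/mol in the median, more than the 0.5 kcal/mol of a difference but short of double; agreement between the two settings is counted; the accuracy of the continuum model is a separate matter. For this pair the rule is off by 0.4 kcal/mol, a miss within the 1.0 kcal/mol that covers eight pairs in ten; the 4-bromophenyl member stays the lower member, in the gas phase and in the conductor-like model of acetonitrile.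

How often such an estimate holds was counted on some computed cases of the class; for further cases it may hold less often.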